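`FC(F)(F)c1ccc(/[CH:3]=[CH:8]/[CH2:5][SiH3:6])cc1>>FC(F)(F)c1ccc([C@@H:3]([CH:8]=[CH2:5])[SiH3:6])cc1`

`O=C/[CH:3]=[CH:8]/[CH2:5][SiH3:6]>>O=C[C@@H:3]([CH:8]=[CH2:5])[SiH3:6]`

As drawn, from left to right, either reaction is a 1,3-silyl shift of an allylsilane.

The single change between the two structures is the group on C3: a 4-(trifluoromethyl)phenyl ring in the 4-(trifluoromethyl)phenyl member, a formyl group in the formyl member. The rest of the two starting molecules is drawn alike. Each has a three-carbon chain with a double bond between C3 and C8, then a single bond from C8 to the methylene carbon C5, and C5 carries the silyl group through Si6. In both reactions Si6-C5 breaks and Si6-C3 forms. C8-C3 drops to a single bond, and C5-C8 rises to a double bond. The changed group therefore stands directly on an atom that gains a bond, C3. In the ring of the 4-(trifluoromethyl)phenyl member, the trifluoromethyl group sits further off, on the ring carbon opposite the one bonded to C3. In the formyl member, the carbonyl carbon is bonded straight to C3. Each product ends in a vinyl group, C8 double-bonded to the methylene end C5. Its C3 carries a hydrogen, the silyl group, that vinyl group and the changed group, which makes C3 a stereocentre in the drawing. The formyl member's product is an aldehyde with silicon on the carbon next to the carbonyl.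

A gap is called only where it is larger than 1.0 kcal/mol; both members' barriers are counted from the reactant at its lowest located minimum; each structure is the one optimised in the gas phase, and the solvent model is laid on it by a single point; all barriers here are electronic energies from one level, B3LYP-D3(BJ)/def2-SVP.

In the gas phase the calculation gives 47.5 kcal/mol for the 4-(trifluoromethyl)phenyl member and 43.2 kcal/mol for the formyl member; the formyl member's is the lower by 4.3 kcal/mol.

The 4-(trifluoromethyl)phenyl member comes to a barrier of 46.9 kcal/mol in a conductor-like polarizable continuum model of toluene, the formyl member to one of 42.9 kcal/mol: the formyl member has the lower one, by 4.0 kcal/mol.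

The 4-(trifluoromethyl)phenyl member's barrier moves by -0.6 kcal/mol from the gas phase to the conductor-like model of toluene, the formyl member's by -0.3 kcal/mol; taken as the formyl member's barrier less the 4-(trifluoromethyl)phenyl member's, the gap is -4.3 kcal/mol in the gas phase and -4.0 kcal/mol in the conductor-like model of toluene, a move of 0.3 kcal/mol.

Taking the counted pairs of the class together, 245 pairs of 186 reactions, the sizes of the moves have these medians: 0.6 kcal/mol for a barrier, 0.2 kcal/mol for a gap; for eight of ten gaps the move is 0.5 kcal/mol or less; of the 158 pairs whose gap is called in the gas phase, the order is kept in the conductor-like model of toluene by 154, turned round by none and too close to call for 4; the count holds this pair too.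

Should a further pair of this class come up, the gap in the gas phase stands for the gap in the conductor-like model of toluene, give or take 0.5 kcal/mol in eight cases of ten; against a gap's 0.2 kcal/mol, a barrier's own median move is 0.6 kcal/mol: twice as much or more; none of these numbers says how accurate the continuum model is.

The gap of this pair moves by 0.3 kcal/mol, which lies within the 0.5 kcal/mol of eight in ten; the order of the two holds, with the formyl member the lower in the gas phase as in the conductor-like model of toluene.

How often such an estimate holds was counted on some computed cases of the class; for further cases it may hold less often.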